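`[cH:11]1[cH:8][n:7][n:2][cH:1][n:3]1.C[C:5](C=O)=[CH2:6]>>C[C@@:5]1(C=O)[C@H:8]2[CH:11]=[N:3][C@H:1]([N:2]=[N:7]2)[CH2:6]1`

`[cH:11]1[cH:8][n:7][n:2][cH:1][n:3]1.C[C:5](C)=[CH2:6]>>C[C:5]1(C)[C@H:8]2[CH:11]=[N:3][C@H:1]([N:2]=[N:7]2)[CH2:6]1`

The pair shown is made of two reactions of a single class: each time, from left to right as drawn, a Diels-Alder reaction of an azine with an alkene or allene.

The formyl member and the methyl member share their azine, the six-membered ring C1, N2, N7, C8, C11, N3, and both alkene partners have a methylene end, C6, double-bonded to C5, which bears one methyl group. In each reaction, these two separate molecules stand on the left-hand side. On the right-hand side stands a single bicyclic molecule, in which C8 and C1 are the bridgeheads, linked by three bridges of two atoms each: N7 and N2, C11 and N3, C5 and C6. The right-hand side has two bonds that the left-hand side lacks, C8-C5 and C1-C6. As drawn, no pair of bonded atoms is separated. C5-C6 drops to a single bond. Within the former azine ring, N7-N2 and C11-N3 rise to double bonds, while C8-N7, N2-C1, C11-C8 and C1-N3 drop to single bonds. The one group that is changed is the second substituent on C5: a formyl group in the formyl member, a methyl group in the methyl member. On both sides it sits directly on C5, an atom whose bonds change: on the left-hand side C5 is the alkene carbon, on the right-hand side the ring carbon bonded to C8 and C6.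

One definition serves both members: right-hand side less left-hand side, taken between the separate, relaxed molecules of the two sides; the same structures, those optimised in the gas phase, are used in both media; the reaction energies compared are electronic ones, from the single level B3LYP-D3(BJ)/def2-SVP; lower means more negative or less positive, and a lower member is named only where the two differ by more than 1.0 kcal/mol.

Taken in the gas phase, the reaction energy is -9.6 kcal/mol in the formyl member's case and -13.7 kcal/mol in the methyl member's, so that the methyl member lies 4.1 kcal/mol lower.

In a conductor-like polarizable continuum model of acetonitrile, -8.6 kcal/mol is computed as the reaction energy of the formyl member, -12.8 kcal/mol as that of the methyl member; the two differ by 4.2 kcal/mol, with the methyl member the lower.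

Run the methyl member's reaction forwards and the formyl member's backwards, on paper: the energy of that exchange is the methyl member's reaction energy less the formyl member's.

The formyl member's reaction energy shifts by +1.0 kcal/mol between the gas phase and the conductor-like model of acetonitrile; the methyl member's shifts by +0.9 kcal/mol; the difference between the two changes by 0.1 kcal/mol, from -4.1 kcal/mol to -4.2 kcal/mol.

For this class the count runs over 319 pairs, which draw on 277 reactions: this change of medium shifts a reaction energy by 1.5 kcal/mol and the difference within a pair by 0.7 kcal/mol, median sizes; in eight pairs out of ten the difference changes by at most 1.3 kcal/mol; ranking is possible in the gas phase for 233 pairs: in the conductor-like model of acetonitrile the ranking comes out the same in 207, opposite in none, too close to call in 26; this pair is one of the pairs counted for the class.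

Looking ahead to the next pair of this class, the difference in the conductor-like model of acetonitrile can be put equal to the one in the gas phase, a rule that is off by 1.3 kcal/mol or less eight times out of ten; in 207 of the 233 ranked pairs the lower member stays the same; one reaction energy alone shifts by 1.5 kcal/mol in the median, at least double the 0.7 kcal/mol of a difference; what is measured is the change of medium, not the error of the continuum model.

The rule, applied to this pair, misses by 0.1 kcal/mol, within the 1.3 kcal/mol allowed; and the methyl member keeps the lower reaction energy from the gas phase to the conductor-like model of acetonitrile.

How often such an estimate holds was counted on some computed cases of the class; for further cases it may hold less often.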